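`CCC(=O)CC[C@@H:9]([CH3:2])[O:5][C:3](SC)=[S:6]`

Start with what you can see in the drawing. C9 carries the methyl carbon C2, a chain with a ketone in it, and the oxygen O5. O5 links C9 to C3, and C3 holds the thione sulfur S6 and a methylthio group. H2 is one of the hydrogens on C2. Here is the step as drawn: `CCC(=O)CC[C@@H:9]([CH3:2])[O:5][C:3](SC)=[S:6]>>CCC(=O)CC[CH:9]=[CH2:2].CS[C:3](=[O:5])[SH:6]`. The step drawn here, read from left to right, is a Chugaev elimination.

What has to happen? H2-S6 forms, while H2-C2 and C9-O5 break. C2-C9 rises to a double bond, O5-C3 rises to a double bond, and C3-S6 drops to a single bond. Go round H2, S6, C3, O5, C9 and C2 and you count the ring of six atoms that these reacting atoms form at the transition state.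

What would you forecast from the structures alone? The forecaster mistook the carbon-oxygen bond for the strongest link, though it is weaker than the H2-C2 bond, and reasoned that it would be the one to lag. It reasoned that the transfer of H2 from C2 to the soft thione sulfur would be comparatively easy. The forecaster concluded that H2-S6 would change before C9-O5. It judged that the transition state would be central. A path in one stage would be expected, since both bond changes should occur through the one cyclic rearrangement. The forecaster guessed a figure for the barrier as well.

Now turn to the calculation. The setting, unless another is named: electronic energy, B3LYP-D3(BJ)/def2-SVP, the gas phase, with a barrier measured from the minimum at the reactant end of the path. Charges are IAO charges and bond orders are Wiberg bond orders in the IAO basis.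

Keep your eye on H2-S6, H2-C2 and C9-O5 as you move along the path: 3% of the way along the stretch of the path in which the bonds change, the electronic energy at B3LYP-D3(BJ)/def2-SVP in the gas phase lies 17.5 kcal/mol above the minimum at the reactant end of the path; H2-S6 measures 2.28 Å (bond order 0.04), H2-C2 measures 1.10 Å (0.90), C9-O5 measures 1.58 Å (0.79).

In which sequence do these bonds change? The blind forecast that H2-S6 would change before C9-O5 along the path does not hold: along the path C9-O5 changes before H2-S6. Compare the stretch of the path for each of the two: C9-O5 has made half of its change by 42% of the stretch of the path in which the bonds change, and H2-S6 has made half of its change by 69% of that stretch. Now the hydrogen H2: along the path H2-C2 and H2-S6 change together.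

Where does the transition state lie? The transition state is reached at 62% of the stretch of the path in which the bonds change. The blind forecast that the transition state would be central holds: judged by how far the bond changes have come at the transition state, 48% on average (under 40% early, over 60% late), the transition state is central; the per cent of the stretch says where it lies on the way, which is another measure. At that place on the path, look again at H2-S6 and C9-O5: 62% of the way along the stretch of the path in which the bonds change, the electronic energy at B3LYP-D3(BJ)/def2-SVP in the gas phase lies 33.9 kcal/mol above the minimum at the reactant end of the path; H2-S6 measures 1.84 Å (bond order 0.30), H2-C2 measures 1.23 Å (0.60), C9-O5 measures 2.23 Å (0.21).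

At 62% of that stretch the path is not yet at its end: the energy there lies 23.4 kcal/mol above the minimum at the product end of the path. The step comes with a 10.5 kcal/mol reaction energy at B3LYP-D3(BJ)/def2-SVP in the gas phase, in electronic energy, between the minima at the two ends of the path.

How high is the climb? The calculation gives a barrier of 39.6 kcal/mol at ωB97M-V/def2-TZVP//B3LYP-D3(BJ)/def2-SVP in the gas phase, in electronic energy, above the minimum at the reactant end of the path. For the path's own energies, the climb comes out as a barrier of 33.9 kcal/mol at B3LYP-D3(BJ)/def2-SVP in the gas phase, in electronic energy, above the minimum at the reactant end of the path. The blind forecast of 35.0 kcal/mol for the barrier in electronic energy above the minimum at the reactant end of the path at B3LYP-D3(BJ)/def2-SVP in the gas phase was 1.1 kcal/mol too high, which counts as a hit. As for the profile of the path, the blind forecast that the path would run in one stage holds: the path has a single stage.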